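The bonds to be made in `Cl[C:4]#[N+:5][O-:2].O=C1C=CC(=O)[CH:6]=[C:8]1F>>O=C1C=CC(=O)[C@H:6]2[O:2][N:5]=[C:4](Cl)[C@@:8]12F` are C4-C8 and O2-C6; no bond is cleaved, and the bonds that give way are multiple bonds: C4-N5 drops to a double bond and C8-C6 drops to a single bond. One reactant is a nitrile oxide with chlorine on C4. Its atoms run C4, N5, O2, with a triple bond between C4 and N5, a formal positive charge on N5 and a formal negative charge on O2. The other reactant is a fluorinated quinone: a six-membered ring with two carbonyl groups and two ring double bonds, of which C6-C8 is the one that reacts. C8 bears the fluorine, C6 bears a hydrogen, and each of the two is bonded to a carbonyl carbon. The second ring double bond and both carbonyl groups appear unchanged in the product. C4 and O2 are the ends of the nitrile oxide, and C8 and C6 are the ends of the reacting double bond, so joining end to end closes a new ring. The labels fix the pairing: C4 bonds to the fluorine-bearing C8, and O2 bonds to C6, the carbon with the hydrogen. Counting neighbours, C4 passes from two to three, O2 from one to two, and C6 and C8 from three to four, while N5 keeps its two. In the product both formal charges are gone, N5 has a double bond to C4 and a single bond to O2, and C6 and C8 are stereocentres. C6-C8 is the edge shared by the six-membered ring and the new ring. At the saddle point the reacting atoms form a ring of five atoms, running through O2, N5, C4, C8 and C6. Each number in a solvent rests on single points at the gas-phase geometries, in electronic energy at B3LYP-D3(BJ)/def2-SVP, and is set against the gas phase; the barrier is counted from the complex of the two partners; up to 0.5 kcal/mol counts as about the same. For the addition of the nitrile oxide to the quinone, the calculation gives a barrier of 12.8 kcal/mol in the gas phase. For acetonitrile, the conductor-like model raises the barrier by 0.6 kcal/mol; SMD raises it by 0.3 kcal/mol: the second counts as about the same as in the gas phase. For toluene, the conductor-like model raises the barrier by 0.3 kcal/mol; SMD raises it by 0.4 kcal/mol: both count as about the same as in the gas phase. In the conductor-like model the barrier comes out about the same in acetonitrile and in toluene: 0.3 kcal/mol apart. The chlorine on C4 and the fluorine on C8 keep their bonds in the product as drawn. By charge is meant the IAO charge. The labelled atoms are O2, N5 and C4 of the nitrile oxide and C6 and C8 of the quinone ring, where C4-C8 and O2-C6 form, C4-N5 drops to a double bond and C8-C6 drops to a single bond. Signs aside, the labelled atoms bear 0.30 e less charge at the transition state than at the reactant end of the path. In every 100 steps computed alike whose labelled atoms bear over 0.10 e less charge, signs aside, at the transition state, acetonitrile in the conductor-like model lowers the barrier in 31, raises it in 33 and leaves it about the same in 36: this step belongs to the 33 with the higher barrier; in SMD acetonitrile leaves this step's barrier about the same.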